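For the step `Br[C:4]#[CH:5].C[S:7][OH:2]>>C[S@:7](/[CH:5]=[CH:4]/Br)=[O:2]`, what barrier does each of four levels of theory give on a common set of optimised geometries, and how far does each number stand from that of the geometry's own level?

The bonds to be made are C4-H2 and C5-S7, and the bond to be broken is O2-H2. On the left, C4 bears bromine and C5 bears a terminal hydrogen, and C4-C5 is drawn as a triple bond. In the second molecule, S7 carries a methyl group and O2, and H2 sits on O2. On the right, the former H2 stands on C4 beside the bromine, S7 stands on C5, and O2 is still on S7, now drawn doubly bonded to it. C4-C5 is drawn as a double bond there, with H2 and S7 on the same side of it. So two bonds form and one breaks, and the two molecules become one. The step drawn here, read from left to right, is a syn addition of a sulfenic acid to an alkyne over five centres, giving the vinyl sulfoxide.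

The saddle point of this step and the minima on both sides were optimised at B3LYP-D3(BJ)/def2-SVP. Every other level here is a single point on those geometries. How high is the barrier at the geometry's own level? What does each of the other three levels give for this saddle point? What reaction energy stands beside each barrier? And by how much, and in which direction, does each single point depart from the geometry's own level?

Here the level is B3LYP-D3(BJ)/def2-SVP in the gas phase, energies are told in electronic energy and a barrier is measured from the separated molecules, save where something else is named. For the saddle point itself, the calculation finds a barrier of 6.2 kcal/mol in electronic energy above the separated molecules at B3LYP-D3(BJ)/def2-SVP in the gas phase. The next single point shares the basis set of the geometry's level and brings a barrier of 4.4 kcal/mol in electronic energy above the separated molecules at PBE0-D3(BJ)/def2-SVP//B3LYP-D3(BJ)/def2-SVP in the gas phase. The remaining two levels use one basis set between them. The first of these gives a barrier of 12.8 kcal/mol in electronic energy above the separated molecules at M06-2X/def2-TZVP//B3LYP-D3(BJ)/def2-SVP in the gas phase. The second yields a barrier of 12.5 kcal/mol in electronic energy above the separated molecules at ωB97X-D/def2-TZVP//B3LYP-D3(BJ)/def2-SVP in the gas phase.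

Now the energy of the whole step, from one side to the other. The geometry's own level gives a reaction energy of -32.2 kcal/mol in electronic energy between the separate, relaxed molecules of the two sides at B3LYP-D3(BJ)/def2-SVP in the gas phase. In the same order of levels, next comes a reaction energy of -36.2 kcal/mol in electronic energy between the separate, relaxed molecules of the two sides at PBE0-D3(BJ)/def2-SVP//B3LYP-D3(BJ)/def2-SVP in the gas phase. The third entry is a reaction energy of -34.4 kcal/mol in electronic energy between the separate, relaxed molecules of the two sides at M06-2X/def2-TZVP//B3LYP-D3(BJ)/def2-SVP in the gas phase. The fourth is a reaction energy of -38.8 kcal/mol in electronic energy between the separate, relaxed molecules of the two sides at ωB97X-D/def2-TZVP//B3LYP-D3(BJ)/def2-SVP in the gas phase.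

What stays open is the distance of each single point from the barrier at the geometry's own level, taken in the order used above. Set against B3LYP-D3(BJ)/def2-SVP, PBE0-D3(BJ)/def2-SVP//B3LYP-D3(BJ)/def2-SVP lowers the barrier, counted from the separated molecules, by 1.8 kcal/mol; both barriers are in electronic energy in the gas phase. Turning to the other basis set, set against B3LYP-D3(BJ)/def2-SVP, M06-2X/def2-TZVP//B3LYP-D3(BJ)/def2-SVP raises the barrier, counted from the separated molecules, by 6.6 kcal/mol; both barriers are in electronic energy in the gas phase. Set against B3LYP-D3(BJ)/def2-SVP, ωB97X-D/def2-TZVP//B3LYP-D3(BJ)/def2-SVP raises the barrier, counted from the separated molecules, by 6.3 kcal/mol; both barriers are in electronic energy in the gas phase.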